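How high is the barrier for opening this ring, and how much does that number depend on the level of theory?

Take the bonds as they stand in `c1ccc([C@H:3]2[CH:6]=[CH:8][O:4]2)nc1>>c1ccc(/[CH:3]=[CH:6]/[CH:8]=[O:4])nc1`. O4-C3 breaks, and the four-membered ring of C3, C6, C8 and O4 opens. C6-C3 rises to a double bond, O4-C8 rises to a double bond, and C8-C6 drops to a single bond. The pyridine ring on C3 is drawn alike on both sides. Read along the product: the pyridine ring, then C3, C6 and C8 in a chain, and O4 on C8 as a carbonyl oxygen.

As drawn, from left to right, this step is a four-electron ring opening of a 2H-oxete.

Three questions are open. How high does the saddle point between these two structures stand above the reactant? How much energy separates reactant and product? And how do those two numbers read at other levels?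

The saddle point and the minima on both sides were optimised at B3LYP-D3(BJ)/def2-SVP, and every other level you will meet here is a single point on those structures. The atoms stay where the optimisation left them, and each new level is a new energy evaluation of them. Here the level is B3LYP-D3(BJ)/def2-SVP in the gas phase, energies are told in electronic energy and a barrier is measured from the reactant at its lowest located minimum, save where something else is named.

Start at the level of the geometry. The ring opening has a barrier that comes to 19.6 kcal/mol in electronic energy above the reactant at its lowest located minimum at B3LYP-D3(BJ)/def2-SVP in the gas phase. Between its two ends the calculation finds a reaction energy that comes to -33.3 kcal/mol in electronic energy between the reactant and the product, each at its lowest located minimum at B3LYP-D3(BJ)/def2-SVP in the gas phase. Every shift below is counted from that barrier.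

Now change the basis set alone, which brings us to B3LYP-D3(BJ)/6-31G(d). The ring opening now has a barrier that comes to 18.3 kcal/mol in electronic energy above the reactant at its lowest located minimum at B3LYP-D3(BJ)/6-31G(d)//B3LYP-D3(BJ)/def2-SVP in the gas phase. Its companion for the whole step is a reaction energy that comes to -33.7 kcal/mol in electronic energy between the reactant and the product, each at its lowest located minimum at B3LYP-D3(BJ)/6-31G(d)//B3LYP-D3(BJ)/def2-SVP in the gas phase. From B3LYP-D3(BJ)/def2-SVP to B3LYP-D3(BJ)/6-31G(d)//B3LYP-D3(BJ)/def2-SVP the barrier, counted from the reactant at its lowest located minimum, falls by 1.3 kcal/mol; both barriers are in electronic energy in the gas phase.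

Take the dispersion term out of that level's name and you have B3LYP/6-31G(d). The saddle point then stands at a barrier that comes to 18.4 kcal/mol in electronic energy above the reactant at its lowest located minimum at B3LYP/6-31G(d)//B3LYP-D3(BJ)/def2-SVP in the gas phase. For the whole step there is a reaction energy that comes to -33.9 kcal/mol in electronic energy between the reactant and the product, each at its lowest located minimum at B3LYP/6-31G(d)//B3LYP-D3(BJ)/def2-SVP in the gas phase. From B3LYP-D3(BJ)/def2-SVP to B3LYP/6-31G(d)//B3LYP-D3(BJ)/def2-SVP the barrier, counted from the reactant at its lowest located minimum, falls by 1.2 kcal/mol; both barriers are in electronic energy in the gas phase.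

Next comes a new functional with a new basis set, M06-2X/def2-TZVP. The ring opening here has a barrier that comes to 26.3 kcal/mol in electronic energy above the reactant at its lowest located minimum at M06-2X/def2-TZVP//B3LYP-D3(BJ)/def2-SVP in the gas phase. The whole step shows a reaction energy that comes to -28.2 kcal/mol in electronic energy between the reactant and the product, each at its lowest located minimum at M06-2X/def2-TZVP//B3LYP-D3(BJ)/def2-SVP in the gas phase. From B3LYP-D3(BJ)/def2-SVP to M06-2X/def2-TZVP//B3LYP-D3(BJ)/def2-SVP the barrier, counted from the reactant at its lowest located minimum, rises by 6.7 kcal/mol; both barriers are in electronic energy in the gas phase.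

One level remains, ωB97X-D/6-311+G(d,p). On the structures we began with, the ring opening has a barrier that comes to 23.1 kcal/mol in electronic energy above the reactant at its lowest located minimum at ωB97X-D/6-311+G(d,p)//B3LYP-D3(BJ)/def2-SVP in the gas phase. For the whole step the calculation yields a reaction energy that comes to -29.7 kcal/mol in electronic energy between the reactant and the product, each at its lowest located minimum at ωB97X-D/6-311+G(d,p)//B3LYP-D3(BJ)/def2-SVP in the gas phase. From B3LYP-D3(BJ)/def2-SVP to ωB97X-D/6-311+G(d,p)//B3LYP-D3(BJ)/def2-SVP the barrier, counted from the reactant at its lowest located minimum, rises by 3.5 kcal/mol; both barriers are in electronic energy in the gas phase.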